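`COC(=O)[C:7]#[N+:6][N-:8]C.c1coc([CH:2]=[O:5])n1`

I start with the ring of five atoms: C7, N6 and N8 from one molecule, C2 and O5 from the other. Here is the step as drawn: `COC(=O)[C:7]#[N+:6][N-:8]C.c1coc([CH:2]=[O:5])n1>>COC(=O)[C:7]1=[N:6][N:8](C)[C@H:2](c2ncco2)[O:5]1`. The step drawn here, read from left to right, is a 1,3-dipolar cycloaddition of a nitrile imine to a carbonyl group. Partner A is `C[N-:8][N+:6]#[C:7]C(=O)OC`, which bears N6, C7 and N8, and partner B is `[O:5]=[CH:2]c1ncco1`, which bears C2 and O5.

Now I read the bonds off the drawing. C7-O5 forms. N8-C2 forms. Those are the two new bonds, and they close the ring. C7-N6 is drawn triple on the left and double on the right. O5-C2 drops to a single bond.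

Next, the groups. C7 carries the ester group. N8 carries a methyl group. N6 carries a formal plus charge and N8 a formal minus charge. C2 carries one hydrogen and the oxazole ring.

That leaves me with open questions. How long are the new bonds at the saddle point? Which of the two has come further? Which partner gives electrons? What does the bending cost? How high is the climb, and where does the step end?

I take the geometry first. The optimised saddle point has C7-O5 at 2.08 Å and N8-C2 at 2.20 Å at the transition state. The finished ring has C7-O5 at 1.37 Å at the product end of the path and N8-C2 at 1.47 Å.

To judge progress, I need a scale. The bond orders are of Wiberg's kind, in the IAO basis and the charges are IAO charges, at B3LYP-D3(BJ)/def2-SVP. C7-O5 has made 24% of its change in bond order at the transition state, and N8-C2 has made 27% of its change in bond order. Which one has come further? N8-C2 and C7-O5 are about equally far along at the transition state. This is an early transition state. The path runs in one stage.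

What about the old multiple bonds? I find a C7-N6 bond order of 2.01 at the transition state and an O5-C2 bond order of 1.60.

Now the electrons. I follow the charge between the two molecules. Partner A has given up 0.14 e of charge at the transition state, and partner B has taken up 0.14 e of charge at the transition state. Then I check the frontier orbitals, pairing each filled level with the empty level opposite. The gap from the HOMO of partner B to the LUMO of partner A at B3LYP-D3(BJ)/def2-SVP, 6.3 eV, is larger than the gap from the HOMO of partner A to the LUMO of partner B at B3LYP-D3(BJ)/def2-SVP, 4.2 eV.

Now I turn to energies. What follows is enthalpy at ωB97M-V/def2-TZVP on geometries from B3LYP-D3(BJ)/def2-SVP in the gas phase wherever nothing else is named, with each barrier counted from the separated molecules. For the climb, the calculation gives a barrier in enthalpy above the separated molecules at ωB97M-V/def2-TZVP//B3LYP-D3(BJ)/def2-SVP in the gas phase that comes to 6.4 kcal/mol.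

What does it cost to bend each partner into shape? The electronic distortion energy of partner B at B3LYP-D3(BJ)/def2-SVP in the gas phase, 3.3 kcal/mol, is smaller than that of partner A, 15.7 kcal/mol. Between the two bent partners I find an electronic interaction energy of -16.9 kcal/mol between the two distorted partners at the transition state at B3LYP-D3(BJ)/def2-SVP in the gas phase.

One question remains: where does the step end? The step closes with a -52.6 kcal/mol reaction energy in enthalpy between the separate, relaxed molecules of the two sides at ωB97M-V/def2-TZVP//B3LYP-D3(BJ)/def2-SVP in the gas phase.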